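Let us look at what we have on the board: `CS/[CH:4]=[CH:6]/[CH:2]=[CH2:9].COCC[CH:1]=[O:7]>>COCC[C@@H:1]1[C@@H:4](SC)[CH:6]=[CH:2][CH2:9][O:7]1`. A methylthio group sits on C4, at one end of the diene, and C9 at the other end is a bare methylene end. The aldehyde carbon C1 carries a methoxyethyl chain, and O7 is its carbonyl oxygen. Two bonds must form, C4-C1 and C9-O7, and these close a six-membered ring in the product. C6-C2 rises to a double bond, C4-C6 and C2-C9 drop to single bonds, and C1-O7 drops to a single bond.

The step drawn here, read from left to right, is a hetero-Diels-Alder reaction of a diene with a heterodienophile.

The forecaster reasoned that the methoxyethyl chain on C1 was an ordinary alkyl substituent. It concluded that the aldehyde would be a weakly activated partner with no catalyst to help. From that one would expect a demanding climb. The forecaster reasoned that a strong carbon-oxygen pi bond would be spent on the way to two new sigma bonds. It expected a moderately downhill step.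

Before we write any energy, we fix our convention: unless something else is named, barriers are counted from the separated molecules and given in electronic energy, in the gas phase, at ωB97M-V/def2-TZVP//B3LYP-D3(BJ)/def2-SVP. At the transition state the reacting atoms form a ring of six atoms, and the arrangement is exo. For this saddle point the calculation gives a barrier of 29.5 kcal/mol in electronic energy above the separated molecules at ωB97M-V/def2-TZVP//B3LYP-D3(BJ)/def2-SVP in the gas phase. The blind forecast of 27.0 kcal/mol for the barrier in electronic energy above the separated molecules at ωB97M-V/def2-TZVP//B3LYP-D3(BJ)/def2-SVP in the gas phase was 2.5 kcal/mol too low.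

Now we walk through the kinds of energy. With zero-point energy we reach a barrier of 32.1 kcal/mol in electronic energy with zero-point energy above the separated molecules at ωB97M-V/def2-TZVP//B3LYP-D3(BJ)/def2-SVP in the gas phase. The enthalpy of activation is the heat content of the saddle point minus that of the starting molecules, with zero-point and thermal vibrational energy included. Here we write a barrier of 30.9 kcal/mol in enthalpy above the separated molecules at ωB97M-V/def2-TZVP//B3LYP-D3(BJ)/def2-SVP in the gas phase. Free energy comes next, with a barrier of 46.1 kcal/mol in free energy (harmonic, 1 atm) above the separated molecules at ωB97M-V/def2-TZVP//B3LYP-D3(BJ)/def2-SVP in the gas phase. The treatment of the low modes gives a barrier of 46.7 kcal/mol in free energy (low modes after Grimme, 1 atm) above the separated molecules at ωB97M-V/def2-TZVP//B3LYP-D3(BJ)/def2-SVP in the gas phase. On the other standard state we find a barrier of 44.2 kcal/mol in free energy (harmonic, 1 M) above the separated molecules at ωB97M-V/def2-TZVP//B3LYP-D3(BJ)/def2-SVP in the gas phase. Combining that standard state with the low-mode treatment, we have a barrier of 44.8 kcal/mol in free energy (low modes after Grimme, 1 M) above the separated molecules at ωB97M-V/def2-TZVP//B3LYP-D3(BJ)/def2-SVP in the gas phase.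

Where do we start the count? The two partners also form a complex, and from that minimum the calculation has a barrier of 31.1 kcal/mol in electronic energy above the complex of the two partners at ωB97M-V/def2-TZVP//B3LYP-D3(BJ)/def2-SVP in the gas phase. Its free-energy counterpart is a barrier of 34.9 kcal/mol in free energy (harmonic, 1 atm) above the complex of the two partners at ωB97M-V/def2-TZVP//B3LYP-D3(BJ)/def2-SVP in the gas phase. Counted from the complex of the two partners the barrier in electronic energy at B3LYP-D3(BJ)/def2-SVP in the gas phase is 3.8 kcal/mol higher than counted from the separated molecules. Keep basis-set superposition in mind: with a double-zeta basis, partners that sit close use each other's basis functions, so the complex and the saddle point both come out a few kcal/mol too low relative to the separated molecules.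

Now we turn to where the step leads. The step delivers a -25.2 kcal/mol reaction energy in electronic energy between the separate, relaxed molecules of the two sides at ωB97M-V/def2-TZVP//B3LYP-D3(BJ)/def2-SVP in the gas phase. The blind forecast of -17.0 kcal/mol for the reaction energy in electronic energy between the separate, relaxed molecules of the two sides at ωB97M-V/def2-TZVP//B3LYP-D3(BJ)/def2-SVP in the gas phase was 8.2 kcal/mol too high. The path shows a -22.3 kcal/mol reaction energy in electronic energy between the minima at the two ends of the path at ωB97M-V/def2-TZVP//B3LYP-D3(BJ)/def2-SVP in the gas phase. We also note a -19.9 kcal/mol reaction energy in electronic energy between the minima at the two ends of the path at B3LYP-D3(BJ)/def2-SVP in the gas phase.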